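`C[n:6]1[n:2][c:4](-c2ccc([N+](=O)[O-])cc2)[o:5][c:3]1=O`

Notes to self, for later. Start with the groups. N6 carries a methyl group, C4 carries a para-nitrophenyl ring, and C3 carries an unlabelled carbonyl oxygen. N2 and O5 carry no substituent: each is held by its two ring neighbours alone.

The step as drawn: `C[n:6]1[n:2][c:4](-c2ccc([N+](=O)[O-])cc2)[o:5][c:3]1=O>>C[N-:6][N+:2]#[C:4]c1ccc([N+](=O)[O-])cc1.O=[C:3]=[O:5]`.

As drawn, from left to right, this step is a loss of carbon dioxide from a 1,3,4-oxadiazol-2(3H)-one to a nitrile imine.

The left side is one molecule, `C[n:6]1[n:2][c:4](-c2ccc([N+](=O)[O-])cc2)[o:5][c:3]1=O`, with a five-membered ring. Going round it, N6 is bonded to N2, N2 to C4 by the ring's double bond, C4 to O5, O5 to C3, and C3 back to N6. The right side is two molecules: `C[N-][N+]#Cc1ccc([N+](=O)[O-])cc1`, the open-chain nitrile imine, and `O=C=O`, carbon dioxide.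

Two ring bonds break: C4-O5 and N6-C3. Between labelled atoms there is no new bond, since every pair joined on the right side is already joined on the left. C3 and O5 leave the ring as a pair, with the carbonyl oxygen, and make up the carbon dioxide, where C3-O5 rises to a double bond. In the nitrile imine, C4-N2 is drawn as a triple bond. N2 bears a formal positive charge there and N6 a formal negative charge, and the ring on the left shows neither charge at these atoms. Each of the three chain atoms has two neighbours: N6 has the methyl carbon and N2, N2 has N6 and C4, and C4 has N2 and the aryl carbon.

The comparison is of electronic energies in the gas phase; one set of geometries, optimised at B3LYP-D3(BJ)/def2-SVP, serves both levels; reaction energies are differences between the separate, relaxed molecules of the two sides.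

At M06-2X/def2-TZVP this step's reaction energy is 50.7 kcal/mol; at ωB97M-V/def2-TZVP it is 54.2 kcal/mol; that is a shift of +3.5 kcal/mol.

Within the class, over 111 counted steps, the median shift is +2.5 kcal/mol, with eight of ten between +1.6 kcal/mol and +3.8 kcal/mol; this step, one of those counted, lies inside that span.

Given a further step of the class, its reaction energy at M06-2X/def2-TZVP plus 2.5 kcal/mol stands for the one at ωB97M-V/def2-TZVP, with a margin of 1.3 kcal/mol, as far as that span reaches from the median; it is the shift's spread that the margin measures: how near either level comes to the true value is another matter.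

Worked on this step, 50.7 kcal/mol plus 2.5 kcal/mol makes 53.2 kcal/mol; the value computed at ωB97M-V/def2-TZVP is 54.2 kcal/mol, a gap of 1.0 kcal/mol, inside the margin.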